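We begin with what the forecaster could see: the structures, the bonds that change, the level and the medium. What it could not see is any number from the calculation. Let us write the step on the board: `CC(=O)NC[C@H]1CN(c2ccc(-c3ccc(C[N:8](CC#N)CCC[CH2:6][Br:5])cc3)c(F)c2)C(=O)O1>>CC(=O)NC[C@H]1CN(c2ccc(-c3ccc(C[N+:8]4(CC#N)CCC[CH2:6]4)cc3)c(F)c2)C(=O)O1.[Br-:5]`

The change drawn is a displacement of bromide by an amine of the same chain, which closes a ring.

Read the drawing from the left. The acetamide side chain, the oxazolidinone ring and the fluorinated aryl ring stand at the far end of the molecule, several bonds from N8. N8 carries a benzylic methylene, a cyanomethyl group and the chain that ends in C6, and C6 bears Br5. Between the two sides, N8-C6 forms and C6-Br5 breaks. The product holds a five-membered ring around a positively charged nitrogen, and the bromide stands apart as an ion.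

The forecaster reasoned that two neutral ends would separate into charges in the gas phase. It expected only the attraction inside the developing ion pair to stabilize the transition state. The forecaster judged that bromide on a primary carbon should help. The forecaster thought that the cyanomethyl group on N8 should weaken the lone pair as a nucleophile. The forecaster assumed that the tether would keep N8, C6 and Br5 from a straight line, at some cost in energy. It weighed these points to reach one figure for the barrier. The forecaster reasoned that a late transition state should need substantial bromide departure, and that C6-Br5 should be strongly stretched. The forecaster argued that N8-C6 should be fairly advanced, since the tether would hold the nitrogen close and a late transition state should favour bond formation.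

Now we turn to the calculation.

The energies and structures were obtained with the neural network potential OrbMol v2.

Gas-phase electronic energy is meant, measured from the starting minimum.

How high is the climb? The calculation shows a barrier that comes to 31.7 kcal/mol. The blind guess of 28.0 kcal/mol for the barrier turned out 3.7 kcal/mol too low. For the step as a whole, we write down a reaction energy that comes to 4.9 kcal/mol between the minima at either end, where the products lie together as an ion pair. The barrier is that of one initial conformer.

Next comes the geometry, and we put two pictures of the carbon-bromine bond side by side: C6-Br5 at 1.95 Å at the reactant end of the path, and C6-Br5 at 2.56 Å at the saddle. The guess of 2.60 Å for C6-Br5 proved 0.04 Å too long.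

Before we look at the other bond, we need a measure of how far each one has changed. GFN2-xTB supplied the bond orders, of Wiberg's kind. On the board go a C6-Br5 bond order of 0.50 at the saddle and an N8-C6 bond order of 0.38.

The new carbon-nitrogen bond is the last item for us. Its two pictures show an N8-C6 distance of 1.52 Å in the path's last minimum and N8-C6 at 1.96 Å in the transition state. The guess of 2.05 Å for N8-C6 ended up 0.09 Å too long. The potential was built to copy ωB97M-V in def2-TZVPD. The uphill reaction energy belongs to the gas phase. A polar solvent stabilises the ammonium and bromide ions, and there such a ring closure runs downhill.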